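Here is the problem as it is set. Take the step `N[N:1]([C:3](N)=[CH2:4])[CH2:6]O>>N/[N:1]=[C:3](\N)[CH2:4][CH2:6]O`, in which the reactant `[CH2:4]=[C:3](N)[N:1](N)[CH2:6]O` becomes the single product `N/[N:1]=[C:3](\N)[CH2:4][CH2:6]O`. How high is the barrier, and how long are C6-N1 and C6-C4 at the transition state? For the convention, energies are given in electronic energy at B3LYP-D3/TZVP in the gas phase, unless something else is named, and a barrier is counted from the reactant as the data set optimised it on its own. Bond orders and charges are ours, at B3LYP-D3(BJ)/def2-SVP on the geometries of the RGD1 data set; the energies are that set's own, at B3LYP-D3/TZVP; the set assigned the saddle point to this reaction with a trained classifier, and it reports no path followed from it at a DFT level. The data set lists this step in the opposite direction: the side told here as the reactant is the one that it lists as the product, and the barrier told here is counted from the data set's own energies of the saddle point and of that side.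

Now the solution, and you begin with the drawing alone. What sits where? In the reactant N1 bears an amino group, the hydroxymethyl carbon C6 and the carbon C3. C3 carries a second amino group and a double bond to the methylene carbon C4. In the product C6 is bonded to C4, and the double bond stands between N1 and C3. So which bonds change? C6-N1 breaks and C6-C4 forms. C4-C3 drops to a single bond, and C3-N1 rises to a double bond. Count the reacting atoms: N1, C3, C4 and C6, so the transition state is a ring of four atoms, with one saturated carbon set between the two outer atoms of a three-atom unit.

What would you say about the height from the structures alone? The forecaster reasoned that a shift of this kind is intrinsically difficult, because the single bonding orbital of the migrating carbon could not overlap well with both outer atoms at once. It thought that the polar character of the molecule should help. The forecaster argued that the two amino groups would accommodate negative charge on the nitrogen-rich fragment (mistakenly, since they are lone-pair donors and such a charge would lie mainly on N1 and C4), and that the hydroxyl oxygen could stabilise positive character on C6. The forecaster concluded that the barrier should come out below that of a bare alkyl shift in a hydrocarbon, but that it would remain high for want of a catalyst or any other relief.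

For this case the calculation gives a barrier in electronic energy at B3LYP-D3/TZVP in the gas phase (above the reactant as the data set optimised it on its own) that comes to 69.4 kcal/mol. On the height of the barrier: the blind forecast of 38.0 kcal/mol for the barrier in electronic energy at B3LYP-D3/TZVP in the gas phase (above the reactant as the data set optimised it on its own) was 31.4 kcal/mol too low.

What of the two sides? The calculation gives a reaction energy of -16.7 kcal/mol in electronic energy at B3LYP-D3/TZVP in the gas phase (between the molecules of the two sides, each as the data set optimised it on its own). For the way back it gives an 86.1 kcal/mol reverse barrier in electronic energy at B3LYP-D3/TZVP in the gas phase (above the product as the data set optimised it on its own).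

Next the geometry. The forecaster pictured C6 roughly equidistant from N1 and C4, and it expected both partial bonds to be long. The forecaster reasoned that the forming bond should be the longer of the two, since carbon-carbon bonds are longer than carbon-nitrogen bonds. It also assumed that the forming bond would be the less developed one in a step that releases energy.

The saddle point of the calculation shows lengths of 2.27 Å for C6-N1 and 2.53 Å for C6-C4 at the transition state. On the breaking bond: the forecast of 2.05 Å for C6-N1 was 0.22 Å too short. On the forming bond: the forecast of 2.20 Å for C6-C4 was 0.33 Å too short.

How far has each bond changed in that one picture? A word on terms: by bond order is meant the Wiberg bond order in the IAO basis, by charge the IAO charge, at B3LYP-D3(BJ)/def2-SVP on the data set's geometries. The calculation gives a C6-N1 bond order of 0.33 at the transition state and a C6-C4 bond order of 0.34. In shares of the change, C6-N1 stands at 67% of its change in bond order, and C6-C4 stands at 34% of its change in bond order. The three-atom unit shows a C4-C3 bond order of 1.36 and a C3-N1 bond order of 1.42. And where does the charge sit? The calculation puts a charge of 0.02 e on C6, a charge of -0.47 e on C4 and a charge of -0.29 e on N1.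

In short: a barrier of 69.4 kcal/mol in electronic energy at B3LYP-D3/TZVP in the gas phase (above the reactant as the data set optimised it on its own); C6-N1 at 2.27 Å and C6-C4 at 2.53 Å at the transition state.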